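`C/[CH:4]=[CH:5]/[CH:8]=[CH2:3].C[C:1]#[C:7]C#N>>C[C@@H:4]1[CH:5]=[CH:8][CH2:3][C:7](C#N)=[C:1]1C`

`Fc1ccc(/[CH:4]=[CH:5]/[CH:8]=[CH2:3])cc1.C[C:1]#[C:7]C#N>>C[C:1]1=[C:7](C#N)[CH2:3][CH:8]=[CH:5][C@@H:4]1c1ccc(F)cc1`

Read from left to right, both reactions drawn here are of one class: each is a Diels-Alder reaction with an alkyne as the dienophile.

The single change between the two structures is the group on C4: the methyl member carries a methyl group there, and the 4-fluorophenyl member carries a benzene ring with a fluorine atom para to its point of attachment. In each member the diene is an open chain running C4, C5, C8, C3, with double bonds at C5-C4 and C3-C8 joined through the single bond C8-C5. C3 is an unsubstituted methylene end. The partner is the same molecule in both members: an alkyne with a triple bond between C1 and C7, a methyl group on C1 and a cyano group on C7. Two bonds form, C3-C7 and C4-C1, and no connection between two atoms breaks. C8-C5 rises to a double bond, while C3-C8 and C5-C4 each drop to a single bond. C7-C1, a triple bond in the alkyne, is a double bond in the product. C4 gains a bond, so the varied group sits directly on a reacting atom. Each product is a six-membered carbocycle of C4, C5, C8, C3, C7 and C1, with C3 as its methylene carbon. C4 bears a hydrogen and the varied group, C7 the cyano group, and C1 the methyl group.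

Every barrier below is an electronic energy in the gas phase; for either member a barrier is the height above the separated molecules; which barrier is the lower is said only for gaps over 1.0 kcal/mol; each structure is the one optimised at B3LYP-D3(BJ)/def2-SVP, whatever the level of its energy.

The barriers at M06-2X/def2-TZVP are 23.4 kcal/mol for the methyl member and 21.9 kcal/mol for the 4-fluorophenyl member: the 4-fluorophenyl member has the lower barrier, by 1.5 kcal/mol.

At ωB97M-V/def2-TZVP one finds a barrier of 23.6 kcal/mol for the methyl member and of 21.7 kcal/mol for the 4-fluorophenyl member; between the two lies a gap of 1.9 kcal/mol, the 4-fluorophenyl member being the lower.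

The methyl member's barrier moves by +0.2 kcal/mol from M06-2X/def2-TZVP to ωB97M-V/def2-TZVP, the 4-fluorophenyl member's by -0.2 kcal/mol: the gap (the 4-fluorophenyl member's barrier less the methyl member's) goes from -1.5 kcal/mol to -1.9 kcal/mol and so moves by 0.4 kcal/mol.

Among 248 counted pairs that 278 reactions of the class form, barriers move by 0.4 kcal/mol in the median, gaps by 0.2 kcal/mol, each taken without its sign; in eight of ten pairs the gap moves by 0.4 kcal/mol at most; the order that is called at M06-2X/def2-TZVP, in 150 pairs, stands at ωB97M-V/def2-TZVP in 142, is turned round in none and is too close to call in 8; the class's count takes in this pair too.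

For a further pair of this class, what the gap is at M06-2X/def2-TZVP serves as the estimate at ωB97M-V/def2-TZVP, and eight of ten stay within 0.4 kcal/mol of that; a barrier by itself moves by 0.4 kcal/mol in the median, at least twice as far as a gap (0.2 kcal/mol); these numbers leave aside how near either level comes to the truth.

Worked on this pair: a move of 0.4 kcal/mol, within the allowance of 0.4 kcal/mol; the order of the two holds, with the 4-fluorophenyl member the lower at M06-2X/def2-TZVP as at ωB97M-V/def2-TZVP.

How often such an estimate holds was counted on some computed cases of the class; for further cases it may hold less often.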